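`CC[C:8](C)=[N+:4]=[N-:5].OC[C:3]#[CH:6]>>CC[C@:8]1(C)[N:4]=[N:5][C:3](CO)=[CH:6]1`

`CC[C:8](C)=[N+:4]=[N-:5].C[C:3]#[CH:6]>>CC[C@@:8]1(C)[N:4]=[N:5][C:3](C)=[CH:6]1`

Taken from left to right as drawn, the one reaction is a 1,3-dipolar cycloaddition of a diazo compound to an alkyne and so is the other.

The one change: the group on C3 is hydroxymethyl in the hydroxymethyl member and methyl in the methyl member. Left-hand side of each reaction: two separate molecules, the diazo compound, with C8 doubly bonded to N4 and formal charges on N4 (plus) and N5 (minus), and the alkyne, with C3 triply bonded to C6. Right-hand side: one molecule, a five-membered ring of C8, N4, N5, C3 and C6, with no formal charges. For both members the bond changes are the same. C8-C6 forms and N5-C3 forms, and these two new bonds close the ring. C8-N4 drops to a single bond. C6-C3 drops to a double bond. None of the left-hand bonds between these atoms is gone outright. Note to self on where the group sits: on the left C3 is an alkyne carbon, on the right a ring carbon, and on both sides the group is attached directly to it, so it sits on an atom whose bonds change. In the hydroxymethyl member the oxygen lies one carbon away from C3, outside the ring on the right-hand side.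

The four reaction energies are electronic energies, computed at B3LYP-D3(BJ)/def2-SVP; a difference of 1.0 kcal/mol or less is too close to call; above that, the lower reaction energy is the more negative or less positive one; for both members the reaction energy is taken between the separate, relaxed molecules of the two sides, right-hand side less left-hand side; structures are not part of the comparison: reactants and products are the gas-phase ones in both media.

The hydroxymethyl member has a reaction energy of -59.4 kcal/mol in the gas phase, the methyl member one of -56.3 kcal/mol, so that the hydroxymethyl member lies 3.1 kcal/mol lower.

Taken in a conductor-like polarizable continuum model of acetonitrile, the reaction energy is -58.5 kcal/mol in the hydroxymethyl member's case and -56.5 kcal/mol in the methyl member's, so that the hydroxymethyl member lies 2.0 kcal/mol lower.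

The difference, the methyl member's reaction energy less the hydroxymethyl member's, is itself a reaction energy: that of a formal exchange, the methyl member's reaction run forwards and the hydroxymethyl member's run backwards.

Putting the conductor-like model of acetonitrile in place of the gas phase shifts the hydroxymethyl member's reaction energy by +0.9 kcal/mol and the methyl member's by -0.2 kcal/mol; that takes the difference from +3.1 kcal/mol to +2.0 kcal/mol: a change of 1.1 kcal/mol.

For 329 pairs from 315 reactions of the class, a pair's difference changes by a median of 0.6 kcal/mol, against 1.0 kcal/mol for a reaction energy alone, both as sizes; in eight pairs out of ten the change is 1.6 kcal/mol or less; of 261 pairs with a lower member in the gas phase, that member is still the lower in the conductor-like model of acetonitrile in 227, the other one in none, and the call is too close in 34; that count includes this pair.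

If the pair is a new one of this class, carry the difference in the gas phase over unchanged; eight times out of ten the difference in the conductor-like model of acetonitrile lies within 1.6 kcal/mol of that; of the 261 ranked pairs the ranking survives in 227; single reaction energies are shifted more, but less than twice as much: 1.0 kcal/mol against 0.6 kcal/mol in the median; the counts compare one setting with the other and give no verdict on the continuum model.

The rule, applied to this pair, misses by 1.1 kcal/mol, within the 1.6 kcal/mol allowed; the hydroxymethyl member stays the lower member, in the gas phase and in the conductor-like model of acetonitrile.

How often such an estimate holds was counted on some computed cases of the class; for further cases it may hold less often.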